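Let us start with what the two drawings tell us. The azide `N#CC[N:3]=[N+:2]=[N-:9]` carries a methylene group on N3, and that methylene group bears a cyano group; N2 sits in the middle with the formal positive charge, and N9 is the terminal nitrogen with the formal negative charge. The alkyne `C[C:1]#[C:4]C=O` has a methyl group on C1 and an aldehyde group on C4. With labels the whole step is `N#CC[N:3]=[N+:2]=[N-:9].C[C:1]#[C:4]C=O>>C[c:1]1[n:3](CC#N)[n:2][n:9][c:4]1C=O`.

What has to happen? N3-C1 forms and N9-C4 forms, so the substituted nitrogen ends up next to the methyl-bearing carbon, and the terminal nitrogen next to the carbon with the aldehyde group. The product `C[c:1]1[c:4](C=O)[n:9][n:2][n:3]1CC#N` is a five-membered ring as drawn, with three nitrogen atoms and two carbon atoms. At the saddle point the reacting atoms form a ring of five atoms: C1, N3, N2, N9 and C4.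

Now we want energies, and we fix our convention before we write any: energies are given in electronic energy at B3LYP-D3(BJ)/def2-SVP in the gas phase, unless something else is named, and a barrier is counted from the separated molecules. The saddle point and the minima on both sides were optimised there, and every other level we put on the board is a single point on those structures.

How high is the climb at the geometry's own level? We find a barrier of 12.7 kcal/mol in electronic energy above the separated molecules at B3LYP-D3(BJ)/def2-SVP in the gas phase. And where does the triazole lie? The same calculation yields a reaction energy of -79.2 kcal/mol in electronic energy between the separate, relaxed molecules of the two sides at B3LYP-D3(BJ)/def2-SVP in the gas phase.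

What does each of the other levels make of this saddle point? We take the closest name to begin with, and it returns a barrier of 18.3 kcal/mol in electronic energy above the separated molecules at B3LYP/6-31G(d)//B3LYP-D3(BJ)/def2-SVP in the gas phase. As a shift, in electronic energy in the gas phase, the change from B3LYP-D3(BJ)/def2-SVP to B3LYP/6-31G(d)//B3LYP-D3(BJ)/def2-SVP raises the barrier, counted from the separated molecules, by 5.6 kcal/mol.

We turn to the levels with the triple-zeta basis set. Next on the board is a barrier of 15.6 kcal/mol in electronic energy above the separated molecules at PBE0-D3(BJ)/def2-TZVP//B3LYP-D3(BJ)/def2-SVP in the gas phase. Set against our starting level, in electronic energy in the gas phase, the change from B3LYP-D3(BJ)/def2-SVP to PBE0-D3(BJ)/def2-TZVP//B3LYP-D3(BJ)/def2-SVP raises the barrier, counted from the separated molecules, by 2.9 kcal/mol. For the product side we write a reaction energy of -80.9 kcal/mol in electronic energy between the separate, relaxed molecules of the two sides at PBE0-D3(BJ)/def2-TZVP//B3LYP-D3(BJ)/def2-SVP in the gas phase.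

Then the next name, for which we note a barrier of 20.6 kcal/mol in electronic energy above the separated molecules at M06-2X/def2-TZVP//B3LYP-D3(BJ)/def2-SVP in the gas phase. Here in electronic energy in the gas phase, the change from B3LYP-D3(BJ)/def2-SVP to M06-2X/def2-TZVP//B3LYP-D3(BJ)/def2-SVP raises the barrier, counted from the separated molecules, by 7.9 kcal/mol.

Two range-separated names remain on our list. For one of them, in electronic energy in the gas phase, the change from B3LYP-D3(BJ)/def2-SVP to ωB97X-D/def2-TZVP//B3LYP-D3(BJ)/def2-SVP raises the barrier, counted from the separated molecules, by 7.5 kcal/mol. For the other, in electronic energy in the gas phase, the change from B3LYP-D3(BJ)/def2-SVP to ωB97M-V/def2-TZVP//B3LYP-D3(BJ)/def2-SVP raises the barrier, counted from the separated molecules, by 5.3 kcal/mol.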